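We begin at the board with the ring of six reacting atoms at the saddle point, the ring in which the bonds change on the way through `c1ccc(/[CH:7]=[CH:4]\[CH2:2][O:8][C:1]#[N:3])nc1>>c1ccc([C@@H:7]([N:3]=[C:1]=[O:8])[CH:4]=[CH2:2])nc1`. Let us walk round it: C7, C4, C2, O8, C1, N3, and back to C7.

As drawn, from left to right, this step is a [3,3]-sigmatropic rearrangement of an allylic cyanate or thiocyanate to an isocyanate or isothiocyanate.

Now we read the two drawings side by side. In the reactant, C7 carries the pyridine ring and is double-bonded to C4. C4 is joined to the methylene carbon C2, C2 is joined to O8, and O8 carries the cyano group, with C1 triple-bonded to N3. In the product, C7 still carries the pyridine ring, and it also carries N3 of the isocyanate group. So N3-C7 forms and O8-C2 breaks. Across the carbon chain, C2-C4 rises to a double bond and C4-C7 drops to a single bond. At the other end of the ring, C1-O8 rises to a double bond and C1-N3 drops from a triple to a double bond. The pyridine ring has no atom in the ring of changing bonds.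

We have a saddle point and the minima on both sides, all optimised at B3LYP-D3(BJ)/def2-SVP. Every other level on our board is a single point on those geometries. How high is the saddle point above the reactant, and how far does that number differ from level to level? The level is B3LYP-D3(BJ)/def2-SVP in the gas phase, the energies are given in electronic energy and a barrier is counted from the reactant at its lowest located minimum, unless something else is named.

We take the levels in the order of their names, one functional after another, then one basis set after the other. In our left column, set against B3LYP-D3(BJ)/def2-SVP, PBE0-D3(BJ)/def2-TZVP//B3LYP-D3(BJ)/def2-SVP raises the barrier, counted from the reactant at its lowest located minimum, by 2.1 kcal/mol; both barriers are in electronic energy in the gas phase. In the middle column, set against B3LYP-D3(BJ)/def2-SVP, ωB97X-D/6-311+G(d,p)//B3LYP-D3(BJ)/def2-SVP raises the barrier, counted from the reactant at its lowest located minimum, by 4.6 kcal/mol; both barriers are in electronic energy in the gas phase. In the right column, set against B3LYP-D3(BJ)/def2-SVP, ωB97X-D/def2-TZVP//B3LYP-D3(BJ)/def2-SVP raises the barrier, counted from the reactant at its lowest located minimum, by 5.3 kcal/mol; both barriers are in electronic energy in the gas phase.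

Now we write the barriers themselves, in the same order. For this step, the calculation gives a barrier of 15.5 kcal/mol at B3LYP-D3(BJ)/def2-SVP in the gas phase, in electronic energy, above the reactant at its lowest located minimum. Our next entry is a barrier of 17.6 kcal/mol at PBE0-D3(BJ)/def2-TZVP//B3LYP-D3(BJ)/def2-SVP in the gas phase, in electronic energy, above the reactant at its lowest located minimum. Beside it we write a barrier of 20.1 kcal/mol at ωB97X-D/6-311+G(d,p)//B3LYP-D3(BJ)/def2-SVP in the gas phase, in electronic energy, above the reactant at its lowest located minimum. The row ends with a barrier of 20.8 kcal/mol at ωB97X-D/def2-TZVP//B3LYP-D3(BJ)/def2-SVP in the gas phase, in electronic energy, above the reactant at its lowest located minimum.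

What about the two ends of the path, the reactant and the isocyanate product? We start this row with a -26.4 kcal/mol reaction energy at B3LYP-D3(BJ)/def2-SVP in the gas phase, in electronic energy, between the reactant and the product, each at its lowest located minimum. Next we enter a -26.6 kcal/mol reaction energy at PBE0-D3(BJ)/def2-TZVP//B3LYP-D3(BJ)/def2-SVP in the gas phase, in electronic energy, between the reactant and the product, each at its lowest located minimum. The third entry is a -26.3 kcal/mol reaction energy at ωB97X-D/6-311+G(d,p)//B3LYP-D3(BJ)/def2-SVP in the gas phase, in electronic energy, between the reactant and the product, each at its lowest located minimum. We close the row with a -26.2 kcal/mol reaction energy at ωB97X-D/def2-TZVP//B3LYP-D3(BJ)/def2-SVP in the gas phase, in electronic energy, between the reactant and the product, each at its lowest located minimum.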